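In `CC(=O)Oc1cccc([C:1]#[N+:2][S-:6])c1.[CH:8]#[CH:9]>>CC(=O)Oc1cccc(-[c:1]2[n:2][s:6][cH:9][cH:8]2)c1`, the bonds to be made are C1-C8 and S6-C9. C1-C8 forms between the nitrile carbon and one alkyne carbon, and S6-C9 forms between the terminal sulfur and the other alkyne carbon. Two bonds form, and the drawn structures show none that breaks outright. C1-N2 and C8-C9 each stand as a triple bond on the left of the arrow and as a ring bond on the right.

The step drawn here, read from left to right, is a 1,3-dipolar cycloaddition of a nitrile sulfide to an alkyne.

What does the first partner bring to the step? The nitrile sulfide `CC(=O)Oc1cccc([C:1]#[N+:2][S-:6])c1` ends in a chain of three atoms: C1 is triply bonded to N2, and N2 is singly bonded to S6. As drawn, N2 carries a formal positive charge and S6 a formal negative charge. The chain is open at S6, which has N2 as its one neighbour.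

What stands on the reacting atoms of that chain? C1 bears a benzene ring, and this aryl group is the one substituent on the chain. N2 has C1 and S6 as its neighbours and bears no group of its own.

Where is the ester? The benzene ring carries an acetate ester group, joined to the ring through its single-bonded oxygen. One ring carbon lies between the carbon that bears this oxygen and the carbon that bears C1, which places the two groups meta to each other. The ester group therefore stands on the ring and away from the reacting chain.

What does the second partner bring? The alkyne `[CH:8]#[CH:9]` consists of C8 and C9 joined by a triple bond. Each of these carbons bears one hydrogen and no other group.

What comes out? The product `CC(=O)Oc1cccc(-[c:1]2[n:2][s:6][cH:9][cH:8]2)c1` holds a new five-membered ring of three carbons, one nitrogen and one sulfur, and it carries no formal charges as drawn. Going round this ring from C1, the atoms run N2, S6, C9, C8 and back to C1. In the product, C1 still bears the aryl group, while C8 and C9 each still bear their hydrogen.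

How far a bond has come means the share that it has made of its change in Wiberg bond order between the path's two ends; energies are electronic, at B3LYP-D3(BJ)/def2-SVP, in the gas phase, counted from the complex of the two partners. 14.0 kcal/mol up to the saddle point, -74.7 kcal/mol from end to end of the path. The saddle point in numbers: C1-C8 2.27 Å (bond order 0.24) and S6-C9 2.77 Å (bond order 0.22). There the two forming bonds have come 19% of their way on the mean; in its class, 205 steps computed alike, the median is 18% and eight of ten lie between 16% and 20%: this step lies at the upper edge of that span, within a point of its end. These steps split at their median reaction energy, -75.4 kcal/mol: the more downhill half has its saddle points at a median of 17%, the other half at 19%: in this class the bonds have come less far at the saddle points of the more downhill steps; this step is of the less downhill half. The 87 classes computed alike, cut in three by their median reaction energies: in the most downhill third (-107.9 kcal/mol to -31.5 kcal/mol) the classes' saddle points lie at a median of 27%, in the middle third at 39%, in the third at the uphill end (-9.5 kcal/mol to +39.7 kcal/mol) at 51%; this step's class, at -75.4 kcal/mol, is of the first third; for related steps textbooks know this direction, the more downhill the earlier the saddle point, as the Hammond postulate. A next step of this step's class has 2 points to allow for around the class's median: eight of ten or more of its steps keep within that; less far the more downhill that next step is.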